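What happens along the path of the step `c1coc(-[c:5]2[c:12]([O:8][CH2:4][CH:2]=[CH2:9])[cH:11][cH:1][cH:3][cH:13]2)c1>>c1coc([C@:5]2([CH2:9][CH:2]=[CH2:4])[C:12](=[O:8])[CH:11]=[CH:1][CH:3]=[CH:13]2)c1`, and how high is its barrier?

On the left, ring carbon C12 carries O8, and O8 carries the allyl group: C4 is the methylene bound to oxygen, and C2 and the terminal C9 make up its double bond. Next to C12 stands ring carbon C5, which bears the furyl group and no hydrogen. The other ring neighbour of C12 is C11, which bears a hydrogen. On the right, C5 carries both the furyl group and the allyl group, now attached through C9, and C12 is a ketone carbon. As drawn, C5-C9 forms and O8-C4 breaks. C12-O8 rises to a double bond, C4-C2 rises to a double bond, and C2-C9 drops to a single bond. In the ring, C11-C1 and C3-C13 rise to double bonds.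

As drawn, from left to right, this step is a Claisen-type [3,3]-sigmatropic rearrangement of an allyl vinyl or allyl aryl ether, sulfide or amine.

The forecaster reasoned that both bond changes would fall in one transition state, with no intermediate on the path. The forecaster expected O8-C4 to stretch ahead of C5-C9 because the ring would give up its benzene character for good. The forecaster reasoned that this loss would leave the step roughly thermoneutral to endothermic, so that the transition state should lie past the midpoint and be late. The forecaster expected a barrier with an extra penalty for the lost benzene ring and for the quaternary centre at C5.

Here the level is B3LYP-D3(BJ)/def2-SVP in the gas phase, energies are told in electronic energy and a barrier is measured from the minimum at the reactant end of the path, save where something else is named. Likewise, charges are IAO charges and bond orders are Wiberg bond orders in the IAO basis.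

Does the path run in one stage or pass through an intermediate? The blind forecast that the path would run in one stage holds: the path runs in one stage.

The two bonds to watch are C5-C9 and O8-C4: 50% into the stretch of the path in which the bonds change, the electronic energy at B3LYP-D3(BJ)/def2-SVP in the gas phase stands at 32.0 kcal/mol above the minimum at the reactant end of the path; C5-C9 is 2.38 Å long (bond order 0.24), O8-C4 is 2.25 Å long (0.26).

Do these two bonds move together or one after the other? The blind forecast that O8-C4 would change before C5-C9 along the path holds: along the path O8-C4 changes before C5-C9. O8-C4 has made half of its change by 32% of the stretch of the path in which the bonds change, and C5-C9 has made half of its change by 69% of that stretch.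

Where does the transition state lie? The transition state comes at 57% of that stretch. The blind forecast that the transition state would be late does not hold: early or late is judged here by the bond orders: on average the two forming and breaking bonds have come 57% of their way at the transition state (early under 40%, late over 60%), which makes it central; the place on the way, in per cent of the stretch, is a second measure.

How high is the barrier? The calculation gives a 38.6 kcal/mol barrier at ωB97M-V/def2-TZVP//B3LYP-D3(BJ)/def2-SVP in the gas phase, in electronic energy, above the minimum at the reactant end of the path. Beside it stands a 32.3 kcal/mol barrier at B3LYP-D3(BJ)/def2-SVP in the gas phase, in electronic energy, above the minimum at the reactant end of the path. The blind forecast of 32.0 kcal/mol for the barrier in electronic energy above the minimum at the reactant end of the path at B3LYP-D3(BJ)/def2-SVP in the gas phase proved 0.3 kcal/mol too low, which counts as a hit.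

Then come C5-C9 and O8-C4 once more: 97% into the stretch of the path in which the bonds change, the electronic energy at B3LYP-D3(BJ)/def2-SVP in the gas phase stands at 22.9 kcal/mol above the minimum at the reactant end of the path; C5-C9 is 1.70 Å long (bond order 0.81), O8-C4 is 2.66 Å long (0.03).

From the point at 97% of that stretch the energy has 4.9 kcal/mol yet to fall to the minimum at the product end of the path. The step comes to a reaction energy of 18.0 kcal/mol at B3LYP-D3(BJ)/def2-SVP in the gas phase, in electronic energy, between the minima at the two ends of the path.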